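`CS[C:4](=[S:5])[O:3][CH2:8][CH2:6]N(C)C(C)=O>>CS[C:4]([SH:5])=[O:3].CC(=O)N(C)[CH:6]=[CH2:8]`

`CS[C:4](=[S:5])[O:3][CH2:8][CH2:6]CC#N>>CS[C:4]([SH:5])=[O:3].N#CC[CH:6]=[CH2:8]`

As drawn, from left to right, either reaction is a Chugaev elimination. The acetyl(methyl)amino member and the cyanomethyl member share one reacting core, a methyl xanthate ester. Its central carbon C4 carries a methylsulfanyl group, a double bond to the sulfur S5 and a single bond to the oxygen O3. O3 is attached to the methylene carbon C8, and C8 to C6, which bears the hydrogen H6. In both reactions H6-S5 forms, while H6-C6 and C8-O3 break. C6-C8 rises to a double bond, O3-C4 rises to a double bond, and C4-S5 drops to a single bond. S5, C4, O3, C8, C6 and H6 form the ring of six atoms at the transition state. The one group that differs stands on C6, an atom that loses a bond to H6 and becomes part of the new double bond. In the acetyl(methyl)amino member, C6 is bonded to an amide nitrogen that also carries a methyl group and an acetyl group. In the cyanomethyl member, C6 is bonded to a methylene carbon that carries a cyano group. Each reaction gives two products. One is common to both: C4 now holds O3 as a carbonyl oxygen, the methylsulfanyl group and S5 as a thiol sulfur bearing the former H6. The other is the alkene of C6 and C8 with the varied group on C6: a vinyl amide from the acetyl(methyl)amino member, allyl cyanide from the cyanomethyl member.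

The barriers are given in electronic energy, in the gas phase; no lower barrier is named where the two lie within 1.0 kcal/mol; the energies at both levels rest on the geometries optimised at B3LYP-D3(BJ)/def2-SVP; the zero of both barriers is the reactant at its lowest located minimum. At B3LYP-D3(BJ)/def2-SVP the calculation gives 42.1 kcal/mol for the acetyl(methyl)amino member and 41.0 kcal/mol for the cyanomethyl member, a gap of 1.1 kcal/mol with the cyanomethyl member as the lower. At ωB97M-V/def2-TZVP one finds a barrier of 48.4 kcal/mol for the acetyl(methyl)amino member and of 46.1 kcal/mol for the cyanomethyl member: the two lie 2.3 kcal/mol apart, and the cyanomethyl member has the lower barrier. From B3LYP-D3(BJ)/def2-SVP to ωB97M-V/def2-TZVP the acetyl(methyl)amino member's barrier moves by +6.3 kcal/mol and the cyanomethyl member's by +5.1 kcal/mol; taken as the cyanomethyl member's barrier less the acetyl(methyl)amino member's, the gap is -1.1 kcal/mol at B3LYP-D3(BJ)/def2-SVP and -2.3 kcal/mol at ωB97M-V/def2-TZVP, a move of 1.2 kcal/mol. With 74 pairs of 90 reactions of this class counted, a single barrier moves by a median of 6.0 kcal/mol, the gap of a pair by a median of 0.6 kcal/mol, signs left aside; eight of ten gaps stay within 1.2 kcal/mol; of the 55 pairs whose gap is called at B3LYP-D3(BJ)/def2-SVP, the order at ωB97M-V/def2-TZVP is the same in 45, the reverse in none and too close to call in 10; this pair is one of those counted. Should a further pair of this class come up, the gap at B3LYP-D3(BJ)/def2-SVP stands for the gap at ωB97M-V/def2-TZVP, give or take 1.2 kcal/mol in eight cases of ten; a barrier by itself moves by 6.0 kcal/mol in the median, at least twice as far as a gap (0.6 kcal/mol); how true either level is lies outside these numbers. This pair's own move of the gap, 1.2 kcal/mol, lies within the 1.2 kcal/mol that covers eight cases of ten; the pair's order holds: the cyanomethyl member has the lower barrier at B3LYP-D3(BJ)/def2-SVP and at ωB97M-V/def2-TZVP.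

How often such an estimate holds was counted on some computed cases of the class; for further cases it may hold less often.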